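In `COC/[C:3](C)=[S+:9]/[O-:1].C[C:8]#[C:6]Br>>COC[C@:3]1(C)[S:9][O:1][C:6](Br)=[C:8]1C` the bonds to be made are C3-C8 and O1-C6, and the multiple bonds C3-S9 and C8-C6 each have to give up one bond. As drawn, from left to right, this step is a 1,3-dipolar cycloaddition of a sulfine (a thiocarbonyl oxide) to an alkyne.

The sulfine `COC/[C:3](C)=[S+:9]/[O-:1]` is built on a chain of three atoms: C3, S9 and O1. C3 is drawn double-bonded to S9 and carries a methyl group and a methoxymethyl group, whose ether oxygen stands one carbon away from C3. S9 bears a formal positive charge and is joined by a single bond to O1, which bears a formal negative charge. The two charges cancel over the molecule. C3 and O1 are the ends of the chain, and each of them receives one of the new bonds.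

The alkyne `C[C:8]#[C:6]Br` offers the triple bond C8-C6. C8 carries a methyl group and C6 carries the bromine atom, so the two ends of the alkyne are different. As drawn, C3 pairs with the methyl-bearing C8, and O1 pairs with the bromine-bearing C6. The other pairing of the ends is a different reaction and is not treated here. At the saddle point the reacting atoms form a ring of five atoms.

The product `COC[C@:3]1(C)[S:9][O:1][C:6](Br)=[C:8]1C` contains a five-membered ring, running C3, S9, O1, C6, C8, which the new bonds C3-C8 and O1-C6 close. C3-S9 drops to a single bond, and C3 is now a stereocentre bearing S9, C8, the methyl group and the methoxymethyl group. C8-C6 is a double bond in the ring, with the methyl group on C8 and the bromine atom on C6. S9 has C3 and O1 as its two neighbours, O1 has S9 and C6, and neither carries a formal charge.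

Both barriers count from the separated molecules, at B3LYP-D3(BJ)/def2-SVP in the gas phase, with geometries and harmonic frequencies of that level; in this class two molecules meet at the saddle point. Zero-point energy is what a molecule's vibrations keep at absolute zero; a barrier takes in its change from starting point to saddle point. In electronic energy 16.5 kcal/mol, with zero-point energy 17.5 kcal/mol: this reaction's correction comes to +1.0 kcal/mol. Over 615 counted reactions of the class: a median of +1.0 kcal/mol, +0.7 kcal/mol to +1.3 kcal/mol for four in five. Adding 1.0 kcal/mol to the electronic barrier of each of these reactions gave the one with zero-point energy to within 0.3 kcal/mol in at least four cases in five: the margin to keep. 16.5 kcal/mol plus 1.0 kcal/mol makes 17.5 kcal/mol; computed: 17.5 kcal/mol; the gap, 0.0 kcal/mol, lies inside the margin. The def2-SVP basis is too small for the bonds of oxidised sulfur. With the geometries unchanged, a better level, ωB97M-V/def2-TZVP, gives this step an electronic barrier of 26.5 kcal/mol.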